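The forecaster thought of a formyl group walking along the carbon skeleton on seeing `C=[C:4](C/[C:3](C)=[CH:9]\C)[CH:8]=O>>C=[C:4]1C[C@:3]1(C)[C@H:9](C)[CH:8]=O`.

What does the drawing itself give? In the reactant, C4 carries a terminal methylene, the formyl carbon C8 and a methylene tether that leads to C3. C3 bears a methyl group and is double-bonded to C9, which bears a methyl group of its own. In the product, C4 is joined to C3, so a three-membered ring closes from C4, the tether methylene and C3, with the terminal methylene still on C4. C8 is now bonded to C9. Two bonds form, C4-C3 and C8-C9. C4-C8 breaks, and C3-C9 drops to a single bond.

What should all this cost? The forecaster reasoned that breaking a bond between an alkene carbon and a carbonyl carbon would be costly. It thought that losing the conjugation of the enal would add to the bill. It argued that building the three-membered ring with its exocyclic methylene would add further cost. It reasoned that no catalyst or solvent would be there to help.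

Where on the path should the saddle point lie? The forecaster assumed that the product would lie above the conjugated reactant or level with it. It concluded that the transition state should be late and should resemble the product. It expected C4-C8 to be stretched well beyond a normal single bond. It expected C8-C9 to be fairly well developed and somewhat shorter than the breaking bond.

How high is the climb, then? Unless something else is named, an energy here is an electronic energy at ωB97M-V/def2-TZVP on geometries from B3LYP-D3(BJ)/def2-SVP in the gas phase, and a barrier is counted from the minimum at the reactant end of the path. The calculation arrives at a barrier in electronic energy above the minimum at the reactant end of the path at ωB97M-V/def2-TZVP//B3LYP-D3(BJ)/def2-SVP in the gas phase that comes to 82.5 kcal/mol. The blind forecast of 41.0 kcal/mol for the barrier in electronic energy above the minimum at the reactant end of the path at ωB97M-V/def2-TZVP//B3LYP-D3(BJ)/def2-SVP in the gas phase lies 41.5 kcal/mol under the calculated value. Next comes a reaction energy of 18.8 kcal/mol in electronic energy between the minima at the two ends of the path at ωB97M-V/def2-TZVP//B3LYP-D3(BJ)/def2-SVP in the gas phase.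

What kind of point is the saddle? The optimised structure has a single imaginary frequency of 580i cm-1, and the path runs in one stage. The reacting atoms C3, C4, C8 and C9 form a ring of four atoms at the transition state. Which bonds carry the motion? C4-C8 makes up 56% of the stretching of the three forming and breaking bonds in the imaginary mode, and C4-C3 makes up 30% of the stretching of the three forming and breaking bonds in the imaginary mode. C8-C9 makes up 14% of the stretching of the three forming and breaking bonds in the imaginary mode.

How long are the bonds at the formyl carbon? The new bond ends with a C8-C9 distance of 1.52 Å at the product end of the path and passes through a C8-C9 distance of 1.73 Å at the transition state. The forecast of 2.05 Å for C8-C9 is 0.32 Å longer than the calculated value. The old bond starts with a C4-C8 distance of 1.49 Å at the reactant end of the path and reaches a C4-C8 distance of 1.71 Å at the transition state. The forecast of 2.15 Å for C4-C8 is 0.44 Å longer than the calculated value. C8-C9 at the transition state, 1.73 Å, and C4-C8, 1.71 Å, are about the same.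

And the bond that closes the ring? It ends with a C4-C3 distance of 1.48 Å at the product end of the path, and C4-C3 at the transition state, 1.63 Å, is shorter than C8-C9, 1.73 Å.

Where does the charge stand on the atoms involved? By bond order is meant the Wiberg bond order in the IAO basis, by charge the IAO charge, at B3LYP-D3(BJ)/def2-SVP. The formyl carbon C8 shows a charge of 0.25 e on C8 at the reactant end of the path and a charge of 0.18 e on C8 at the transition state. The ring carbon C3 shows a charge of 0.01 e on C3 at the reactant end of the path and a charge of 0.07 e on C3 at the transition state.

How far has each bond come at the saddle point? The two new bonds carry a C4-C3 bond order of 0.69 and a C8-C9 bond order of 0.69. The old bond on the formyl carbon carries a C4-C8 bond order of 0.67. The bond between the two former alkene carbons carries a C3-C9 bond order of 1.03. C4-C3 stands at 71% of its change in bond order, and C8-C9 stands at 71% of its change in bond order. C4-C8 stands at 36% of its change in bond order. At the transition state, C8-C9 and C4-C3 are about equally far along, and along the path C4-C8 lags behind C4-C3. The three forming and breaking bonds have made 59% of their change in bond order on average at the transition state. The blind forecast that the transition state would be late does not hold: the transition state is central.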